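Which groups sit at the reacting atoms? The step as drawn is `C[Si](C)(C)O[CH2:7][C:8][O:5]C>>C[Si](C)(C)O/[CH:7]=[CH:8]\[O:5]C`. The carbon C8 has two neighbours, O5 of a methoxy group and C7. Its partner C7 bears a trimethylsilyloxy group and two hydrogens, one of them H7.

The step drawn here, read from left to right, is a 1,2-shift of hydrogen in a singlet carbene.

What is each molecule? The reactant `C[O:5][C:8][CH2:7]O[Si](C)(C)C` is the carbene, with its carbene centre at C8 and the methylene carbon C7 next to it. The product `C[O:5]/[CH:8]=[CH:7]\O[Si](C)(C)C` carries one hydrogen and one oxygen group on each of C7 and C8: the trimethylsilyloxy group on C7, the methoxy group on C8.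

Which bonds are new and which are gone? H7 passes from C7 to C8: H7-C7 breaks and H7-C8 forms. C7-C8, a single bond in the reactant, rises to a double bond in the product.

The energies are electronic, in the gas phase; reaction energies are differences between the reactant and the product, each at its lowest located minimum; one set of geometries, optimised at B3LYP-D3(BJ)/def2-SVP, serves both levels. From B3LYP-D3(BJ)/def2-SVP to ωB97M-V/def2-TZVP this step's reaction energy goes from -50.1 kcal/mol to -47.0 kcal/mol: the reaction energy shifts by +3.1 kcal/mol. Among the 117 steps counted for this class, the median shift is +3.7 kcal/mol and eight of ten fall between +2.6 kcal/mol and +5.4 kcal/mol; among those counted, this step lies inside that span. For a further step in this class, add 3.7 kcal/mol to the value at B3LYP-D3(BJ)/def2-SVP, and the result estimates that step's reaction energy at ωB97M-V/def2-TZVP, usually to within 1.7 kcal/mol (how far that span reaches from its median); what the margin covers is the shift's spread among the counted steps, not the error of either level. Applied to this step, the rule turns -50.1 kcal/mol into -46.4 kcal/mol (plus 3.7 kcal/mol); the value computed at ωB97M-V/def2-TZVP is -47.0 kcal/mol; the two values lie 0.6 kcal/mol apart, inside the margin.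

How often such an estimate holds was counted on some computed cases of the class; for further cases it may hold less often.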